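The ring of atoms in which the bonds change has five members at the saddle point, and its atoms come from two molecules: `C/[N:4]=[N+:8](\C)[N-:7]C.[CH2:5]=[CH2:9]>>C[N:4]1[N:8](C)[N:7](C)[CH2:9][CH2:5]1`. The step drawn here, read from left to right, is a 1,3-dipolar cycloaddition of an azimine to an alkene. The azimine is an open chain of three nitrogens, N4, N8 and N7. N4 is joined to N8 by a double bond and N8 to N7 by a single bond; N8 carries the formal positive charge and N7 the formal negative charge. Each nitrogen bears one methyl group. The alkene is ethene: two methylene carbons, C5 and C9, joined by a double bond. Two bonds form, N4-C5 and N7-C9, and N4-N8 and C5-C9 each drops to a single bond. The new ring of five atoms holds three nitrogens, each with three single bonds and no formal charge. The two barriers told here count from the separated molecules; in this class two molecules meet at the saddle point; all at B3LYP-D3(BJ)/def2-SVP in the gas phase, the geometries and harmonic frequencies too. At absolute zero the vibrations still hold energy, the zero-point energy; its change up to the saddle point corrects the electronic barrier. A correction of +2.0 kcal/mol leads from this step's barrier of 14.2 kcal/mol in electronic energy to 16.2 kcal/mol with zero-point energy. In the 198 steps counted for this class the median correction is +1.6 kcal/mol, four in five from +1.2 kcal/mol to +2.0 kcal/mol; this step's correction lies at the upper end of that range. For a further step of the class: its electronic barrier plus 1.6 kcal/mol, margin 0.4 kcal/mol: enough in at least four of five counted steps. Tried on this step: 14.2 kcal/mol and 1.6 kcal/mol add up to 15.8 kcal/mol; the calculation gives 16.2 kcal/mol: 0.4 kcal/mol off, inside the margin.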